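`N/[CH:4]=[N:3]/[CH:1]=[CH:6]/O`

The one bond that has to be made is C6-C4, and the three that have to change their order are C6-C1, C1-N3 and C4-N3, all within `N/[CH:4]=[N:3]/[CH:1]=[CH:6]/O>>N[CH:4]1[N:3]=[CH:1][CH:6]1O`. Sorted by what happens to the bonds, this step stands with steps that start from one molecule, from a public data set, recomputed alike, in which likewise a carbon-carbon bond forms, a carbon-nitrogen single bond becomes a double bond, a carbon-carbon double bond becomes a single bond and a carbon-nitrogen double bond becomes a single bond. The sorting looks at the changing bonds and at which of them share an atom, at nothing beyond in the molecule; the members hold up to 10 non-hydrogen atoms. The reactant `N/[CH:4]=[N:3]/[CH:1]=[CH:6]/O` is an open chain of six non-hydrogen atoms, with a nitrogen at one end and an oxygen at the other. Between these two end atoms the reacting atoms run in the sequence C4, N3, C1, C6. As drawn, C4-N3 and C6-C1 are double bonds and C1-N3 is a single bond, which makes the chain an azadiene. C4 carries an amino group and one hydrogen, C6 carries a hydroxyl group and one hydrogen, C1 carries one hydrogen, and N3 carries none. The new bond C6-C4 joins the two carbons that bear these groups. C6-C1 drops to a single bond, C4-N3 drops to a single bond, and C1-N3 rises to a double bond. The product `N[CH:4]1[N:3]=[CH:1][CH:6]1O` is a four-membered ring, an azetine, with C1-N3 as its double bond. C4 now bears the amino group and one hydrogen within the ring, and C6 bears the hydroxyl group and one hydrogen. Both barriers are electronic energies in the gas phase, counted from the minimum at the reactant end of the path, on geometries from B3LYP-D3(BJ)/def2-SVP. The barrier of this step: 37.8 kcal/mol at B3LYP/def2-SVP; 37.6 kcal/mol at B3LYP-D3(BJ)/def2-SVP; the move, -0.2 kcal/mol. Of its class 289 steps are computed alike: for them that move has a median of -0.3 kcal/mol, and eight of ten lie between -0.8 kcal/mol and +0.1 kcal/mol: this step lies inside that span. A small median move, -0.3 kcal/mol: the allowance is what to mind; the barrier at B3LYP-D3(BJ)/def2-SVP of a next step computed alike is estimated by its barrier at B3LYP/def2-SVP with the class's median added, give or take 0.5 kcal/mol: in the class itself that held for eight of ten or more of the steps. This step's own barriers, 37.8 kcal/mol at B3LYP/def2-SVP and 37.6 kcal/mol at B3LYP-D3(BJ)/def2-SVP, differ by 0.2 kcal/mol; adding the median gives 37.5 kcal/mol and leaves 0.1 kcal/mol: within the allowance. This step belongs to the 289 steps counted.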